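Which groups sit on the reacting atoms of `[CH2:1]=[O+:4][O-:2].CC(=O)O[CH:8]=[C:6](C)C>>CC(=O)O[C@H:8]1[O:2][O:4][CH2:1][C:6]1(C)C`? In the alkene, C8 carries an acetoxy group, joined through its ester oxygen, and one hydrogen, while its doubly bonded neighbour C6 carries two methyl groups. In the other molecule, C1 is a methylene end, double-bonded to O4, and O2 is the terminal oxygen on O4. O4 bears the formal positive charge and O2 the formal negative charge.

The step drawn here, read from left to right, is a 1,3-dipolar cycloaddition of a carbonyl oxide to an alkene.

What stands on each side? The left side has two separate molecules, the carbonyl oxide and the alkene with its acetoxy group. The right side is a single uncharged molecule: a five-membered ring of three carbons and two neighbouring oxygens, with the acetoxy group and both methyl groups as substituents.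

Which bonds are new? C1-C6 forms, linking the methylene end to the carbon with the methyl groups. O2-C8 forms, linking the terminal oxygen to the carbon with the acetoxy group.

Which bonds are gone? No drawn bond breaks outright. C1-O4 drops to a single bond, and C6-C8 drops to a single bond.

What has changed at the two alkene carbons? C8 now bears two oxygens and is drawn as a stereocentre. C6 now bears four carbons.

The geometries come from B3LYP-D3(BJ)/def2-SVP and stay the same at both levels; by reaction energy is meant the difference between the separate, relaxed molecules of the two sides; the energies are electronic, in the gas phase.

From B3LYP-D3(BJ)/def2-SVP to ωB97M-V/def2-TZVP this step's reaction energy goes from -69.6 kcal/mol to -74.0 kcal/mol; the shift is -4.4 kcal/mol.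

In this class, with 241 steps counted, the same change of level shifts the reaction energy by -4.2 kcal/mol in the median, by -5.1 kcal/mol to -3.0 kcal/mol in eight of ten; among those counted, this step lies inside that span.

On a further step of the class, the estimate of the reaction energy at ωB97M-V/def2-TZVP is the value at B3LYP-D3(BJ)/def2-SVP less 4.2 kcal/mol, with a margin of 1.2 kcal/mol (how far that span reaches from its median); what the margin covers is the shift's spread among the counted steps, not the error of either level.

Worked on this step, -69.6 kcal/mol less 4.2 kcal/mol makes -73.8 kcal/mol, where ωB97M-V/def2-TZVP gives -74.0 kcal/mol; the two values lie 0.2 kcal/mol apart, inside the margin.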